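In `CO[C:4]([O:7][CH2:6][C:3](Cl)=[CH2:9])=[S:5]>>CO[C:4](=[O:7])[S:5][CH2:9][C:3](Cl)=[CH2:6]`, a methoxy group sits on C4, the carbon of the thiocarbonyl group, and a chlorine sits on C3, the middle carbon of the allylic chain. The step drawn here, read from left to right, is a [3,3] rearrangement of an O-allylic thiono compound to the S-allylic thiolo compound, drawn as one step. The reactant `[CH2:9]=[C:3](Cl)[CH2:6][O:7][C:4](=[S:5])OC` is an unsymmetrical thionocarbonate: C4 bears the methoxy group, a double bond to S5 and a single bond to O7, and O7 carries the methylene carbon C6, which is joined to C3. C3 is doubly bonded to the terminal methylene carbon C9. The product `[CH2:6]=[C:3](Cl)[CH2:9][S:5][C:4](=[O:7])OC` is the thiolo isomer: C4 bears the methoxy group, a double bond to O7 and a single bond to S5, and S5 carries C9. On the product side, S5-C9 is a new bond and O7-C6 is gone. C4-O7 rises to a double bond and S5-C4 drops to a single bond. C6-C3 rises to a double bond, which makes C6 the terminal methylene carbon, and C3-C9 drops to a single bond. The energies are electronic, in the gas phase; one set of geometries, optimised at B3LYP-D3(BJ)/def2-SVP, serves both levels; each reaction energy is taken between the reactant and the product, each at its lowest located minimum. The reaction energy of this step is -14.0 kcal/mol at B3LYP-D3(BJ)/def2-SVP, -15.3 kcal/mol at ωB97M-V/def2-TZVP, a shift of -1.3 kcal/mol. Among the 344 steps counted for this class, the median shift is -1.3 kcal/mol, with eight of ten between -1.9 kcal/mol and -0.8 kcal/mol; among those counted, this step lies inside that span. As to a further step of the class, the reaction energy at ωB97M-V/def2-TZVP is estimated as the one at B3LYP-D3(BJ)/def2-SVP less 1.3 kcal/mol, usually to within 0.6 kcal/mol, as far as that span reaches from the median; that margin is on the change of level alone. On this step -14.0 kcal/mol less 1.3 kcal/mol gives -15.3 kcal/mol, which is the value computed at ωB97M-V/def2-TZVP to the tenth.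

How often such an estimate holds was counted on some computed cases of the class; for further cases it may hold less often.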